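Bonds to make and break in `C1COC([S@@+:5]([CH2-:7])[CH2:8][CH3:1])O1>>C1COC([S:5][CH3:7])O1.[CH2:8]=[CH2:1]`: H1-C7 has to form, H1-C1 and C8-S5 have to break. As drawn, from left to right, this step is an alpha',beta elimination of a free sulfonium ylide over five centres, the ylide carbon taking the beta hydrogen, giving an alkene and a sulfide. Notes on the reactant, `[CH2-:7][S@@+:5]([CH2:8][CH3:1])C1OCCO1`: overall neutral, with a formal plus on S5 and a formal minus on C7. S5 is a stereocentre as drawn and holds three different carbons: C7, a methylene end with two hydrogens; C8 of the ethyl group; and a ring carbon. That ring has five members, and the carbon attached to sulfur stands between its two oxygens. In the ethyl group, C8 is the methylene attached to sulfur and C1 is the methyl end, with H1 as one of its three hydrogens. The products are the sulfide `[CH3:7][S:5]C1OCCO1` and ethene `[CH2:8]=[CH2:1]`. New in the sulfide: C7 bears the former H1 as its third hydrogen, making a methyl group, and S5 is uncharged and holds two carbons. New in ethene: C1-C8 rises to a double bond. In this class one molecule passes through the saddle point; level, geometries and harmonic frequencies: B3LYP-D3(BJ)/def2-SVP; an ideal gas, 298.15 K, 1 atm; barriers count from the reactant at its lowest located minimum. A free energy of activation holds more than the electronic barrier: the changes in zero-point energy and thermal enthalpy, and the entropy change times minus the temperature. This step's barrier: 12.9 kcal/mol in electronic energy, 10.8 kcal/mol in free energy; the correction is -2.1 kcal/mol. The class is counted over 62 steps: their median correction is -1.9 kcal/mol, and four in five of them fall between -2.4 kcal/mol and -1.3 kcal/mol; the step told here lies inside that range. The class's lesson for a further step: electronic barrier less 1.9 kcal/mol for the barrier in free energy; a margin of 0.6 kcal/mol covered at least four in five counted steps. The rule's answer for this step is 11.0 kcal/mol, the calculated barrier 10.8 kcal/mol; they part by 0.2 kcal/mol: inside the margin. This step's electronic barrier is better taken from ωB97M-V/def2-TZVP, which on the same geometries gives 20.8 kcal/mol.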